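The three-nitrogen chain `C/[N:8]=[N+:4](\C)[N-:9]C(=O)C(F)F` carries a group on each of its atoms. The central atom N4 bears a methyl group and the formal positive charge, the terminal atom N8 bears a methyl group and is drawn doubly bonded to N4, and the other terminal atom N9 bears the formal negative charge and a difluoroacetyl group. Its partner `Br[C:5]#[CH:3]` is a small molecule with a triple bond between C3 and C5, bromine on C5 and hydrogen on C3. Each end of the chain can bond to either carbon of the triple bond. Two bonds form, and the reacting atoms make up a ring of five atoms at the transition state.

The product in each case is a neutral ring of three nitrogens and two carbons. N8-N4 drops to a single bond, C3-C5 is drawn as a double bond, and the formal charges are gone. The fork lies in which end meets which carbon. On path 1, drawn as `C/[N:8]=[N+:4](\C)[N-:9]C(=O)C(F)F.Br[C:5]#[CH:3]>>C[N:8]1[N:4](C)[N:9](C(=O)C(F)F)[C:5](Br)=[CH:3]1`, N8 bonds to C3 and N9 bonds to C5, with bromine next to the acylated N9 in the ring. On path 2, drawn as `C/[N:8]=[N+:4](\C)[N-:9]C(=O)C(F)F.Br[C:5]#[CH:3]>>C[N:8]1[N:4](C)[N:9](C(=O)C(F)F)[CH:3]=[C:5]1Br`, N8 bonds to C5 and N9 bonds to C3, with bromine next to the methylated N8 and the hydrogen of C3 next to the acylated N9. The two products are isomers that differ in the position of bromine on the ring.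

From the structures alone, the forecaster reasoned that the two ends of the chain would differ strongly. The forecaster thought that the negative charge on N9 would spread into the difluoroacetyl group and that N9 would be the poorer donor. N8 should keep its lone pair in place and should be the more nucleophilic end. The forecaster argued that bromine would draw electron density from C5 by induction and that its lone pairs would push density toward C3. C5 should then be the more electrophilic carbon, and C3 should be the more electron-rich one. Pairing N8 with C5 and N9 with C3 would give the best electronic match. The forecaster judged that bromine and the acyl group side by side on path 1 would be unfavourable and that path 2 would avoid this contact. The forecaster expected that path 2 would have the lower barrier, and it guessed a size for the gap between the two barriers.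

What follows is electronic energy at ωB97M-V/def2-TZVP on geometries from B3LYP-D3(BJ)/def2-SVP in the gas phase wherever nothing else is named, with each barrier counted from the separated molecules. The blind forecast that path 2 would have the lower barrier holds: the barrier in electronic energy above the separated molecules at ωB97M-V/def2-TZVP//B3LYP-D3(BJ)/def2-SVP in the gas phase on path 1, 13.2 kcal/mol, is higher than that on path 2, 11.5 kcal/mol. For the size of the difference, the blind forecast of 2.0 kcal/mol for the gap by which path 2 would lie below the other, both barriers taken in electronic energy above the separated molecules at ωB97M-V/def2-TZVP//B3LYP-D3(BJ)/def2-SVP in the gas phase, came out 0.3 kcal/mol too large, which counts as a hit.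

The two transition states come next. By bond order is meant the Wiberg bond order in the IAO basis, at B3LYP-D3(BJ)/def2-SVP. N8-C3 stands at 30% of its change in bond order at the transition state of path 1, and N9-C5 stands at 25% of its change in bond order. That structure shows a synchronicity of 0.90 at the transition state of path 1. The other pairing of ends and carbons belongs to path 2. N8-C5 stands at 29% of its change in bond order at the transition state of path 2, and N9-C3 stands at 28% of its change in bond order. At the transition state of path 2, N8-C5 and N9-C3 are about equally far along, and the structure shows a synchronicity of 0.99 at the transition state of path 2.

With both saddle points in view, the energies can be set side by side. Path 2 is favoured over path 1, of the paths computed, and the barrier in electronic energy above the separated molecules at ωB97M-V/def2-TZVP//B3LYP-D3(BJ)/def2-SVP in the gas phase of path 1 lies 1.7 kcal/mol above that of path 2.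

Where do the two transition states differ? One measure is the share of bond change reached by the two new bonds in each. The mean share of their change in bond order that the two forming bonds have made at the transition state of path 2, 29%, and that at the transition state of path 1, 27%, are about the same. A second measure is how evenly the two new bonds have moved. The synchronicity at the transition state of path 1, 0.90, is smaller than that at the transition state of path 2, 0.99. Position along the path is the third question, and the transition state is early in both paths. The two isomeric rings can be compared as well, and the reaction energy in electronic energy between the separate, relaxed molecules of the two sides at ωB97M-V/def2-TZVP//B3LYP-D3(BJ)/def2-SVP in the gas phase on path 1, -63.5 kcal/mol, is higher than that on path 2, -67.0 kcal/mol. The pair of barriers can also be read at the level of the geometries, where the barrier in electronic energy above the separated molecules at B3LYP-D3(BJ)/def2-SVP in the gas phase on path 2, 5.2 kcal/mol, is lower than that on path 1, 7.1 kcal/mol.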